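`C[C:6]([CH:4]=[CH2:5])=[CH2:7].CO/[CH:8]=[CH:1]/[N+](=O)[O-]`

Notes to self on a one-group change. Both reactions use `CO/[CH:8]=[CH:1]/[N+](=O)[O-]`: its two alkene carbons are C8, carrying a methoxy group, and C1, carrying the nitro group. The other molecule is a four-carbon chain, with double bonds C7-C6 and C4-C5. The methyl member brings `[CH2:5]=[CH:4][C:6](=[CH2:7])C` and the methoxy member brings `[CH2:5]=[CH:4][C:6](=[CH2:7])OC`. The only thing changed is the group on C6. C6 forms no new bond to the other molecule; its neighbour C7 forms one. As drawn, C5-C8 and C7-C1 form, so a six-membered ring closes. C4-C6 rises to a double bond, and C5-C4, C6-C7 and C8-C1 each drop to a single bond.

The forecaster reasoned that the nitro group on C1 would make the alkene strongly electron-poor. It expected density to flow from the diene into that alkene. The forecaster argued that a methoxy group on C6 would be a stronger donor than a methyl group. It expected that donor to raise the occupied frontier orbital of the diene and narrow the orbital gap. The forecaster concluded that the methoxy member would have the lower barrier. It also guessed a size for the gap.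

The level is ωB97M-V/def2-TZVP//B3LYP-D3(BJ)/def2-SVP in the gas phase and the energies are given in electronic energy, unless something else is named; a barrier is counted from the separated molecules. The blind forecast that the methoxy member would have the lower barrier does not hold: the barrier in electronic energy above the separated molecules at ωB97M-V/def2-TZVP//B3LYP-D3(BJ)/def2-SVP in the gas phase for the methoxy member, 24.6 kcal/mol, is higher than that for the methyl member, 23.5 kcal/mol. In the calculation, the barrier in electronic energy above the separated molecules at ωB97M-V/def2-TZVP//B3LYP-D3(BJ)/def2-SVP in the gas phase of the methoxy member lies 1.1 kcal/mol above that of the methyl member. On the size of that gap, the blind forecast of 4.0 kcal/mol for the gap by which the methoxy member would lie below the other, both barriers taken in electronic energy above the separated molecules at ωB97M-V/def2-TZVP//B3LYP-D3(BJ)/def2-SVP in the gas phase, came out 5.1 kcal/mol too large.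

Now each member's transition state. In both, the reacting atoms form a ring of six atoms, exo. The charges are IAO charges and the bond orders are of Wiberg's kind, in the IAO basis, at B3LYP-D3(BJ)/def2-SVP. The changed group sits on C6, bonded to C7. The next bond to ask about is C7-C1. The optimised structures have C7-C1 at 2.30 Å at the transition state of the methyl member and C7-C1 at 2.27 Å at the transition state of the methoxy member. The other new bond is C5-C8, and C5 sits two bonds away from C6. Here the computed geometries show C5-C8 at 2.10 Å at the transition state of the methyl member and C5-C8 at 2.07 Å at the transition state of the methoxy member. On the path, the transition state of the methyl member is early, and the transition state of the methoxy member is central.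

The step ends in `CO[C@@H]1CC=C(C)C[C@H]1[N+](=O)[O-]` and `COC1=CC[C@@H](OC)[C@H]([N+](=O)[O-])C1`. The reaction energy in electronic energy between the separate, relaxed molecules of the two sides at ωB97M-V/def2-TZVP//B3LYP-D3(BJ)/def2-SVP in the gas phase for the methyl member, -46.1 kcal/mol, and that for the methoxy member, -45.5 kcal/mol, are about the same. One more pair of barriers: the barrier in electronic energy above the separated molecules at B3LYP-D3(BJ)/def2-SVP in the gas phase for the methyl member, 16.4 kcal/mol, and that for the methoxy member, 17.1 kcal/mol, are about the same.

Now the charges. The two members are about the same in the charge on C5, the charge on C8 and the charge on C1, all at the transition state. The atom left to look at is C7, the neighbour of the changed position. The charge on C7 at the transition state of the methoxy member, -0.31 e, is more negative than that at the transition state of the methyl member, -0.24 e. Which way does the charge on C7 go with the barrier in this pair?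

In this pair the lower barrier in electronic energy above the separated molecules at ωB97M-V/def2-TZVP//B3LYP-D3(BJ)/def2-SVP in the gas phase goes with the less negative charge on C7 at the transition state.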